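`C[N+:9](=[CH2:7])[CH2-:2].C[C:4]#[C:8]c1ccc(Cl)cc1`

We have two bonds to make here, C7-C4 and C2-C8, and the whole step goes on the board as drawn: `C[N+:9](=[CH2:7])[CH2-:2].C[C:4]#[C:8]c1ccc(Cl)cc1>>C[N:9]1[CH2:7][C:4](C)=[C:8](c2ccc(Cl)cc2)[CH2:2]1`. C7-N9, drawn double on the left, drops to a single bond in the ring on the right. C4-C8 is drawn triple on the left and double on the right, and N9-C2 is drawn single on both sides. As drawn, from left to right, this step is a 1,3-dipolar cycloaddition of an azomethine ylide to an alkyne.

Let us read the two partners slowly. In `[CH2:7]=[N+:9]([CH2-:2])C` the nitrogen N9 carries a methyl group and the formal positive charge. C7 is the methylene end joined to N9 by the double bond, and C2 is the other methylene end, with the formal negative charge. In `C[C:4]#[C:8]c1ccc(Cl)cc1` C4 bears a methyl group and C8 bears the chlorophenyl ring. C7 has to reach C4 and C2 has to reach C8, so a ring closes through N9. In `C[C:4]1=[C:8](c2ccc(Cl)cc2)[CH2:2][N:9](C)[CH2:7]1` the five ring atoms are N9, C7, C4, C8 and C2, and the methyl group and the chlorophenyl ring stand on neighbouring ring carbons.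

Two matters are open on the board: the height of the climb and the place of the transition state along the path. We need our conventions in front of us. For the energies, here the level is B3LYP-D3(BJ)/def2-SVP in the gas phase, energies are told in electronic energy and a barrier is measured from the complex of the two partners, save where something else is named. For the bonds, by bond order is meant the Wiberg bond order in the IAO basis, by charge the IAO charge.

Where does the transition state lie? The transition state lies at 28% of the stretch of the path in which the bonds change. Now we look at C7-C4 and C2-C8 on the computed path: at 28% of the stretch of the path in which the bonds change, the electronic energy at B3LYP-D3(BJ)/def2-SVP in the gas phase is 4.6 kcal/mol above the complex of the two partners, with C7-C4 at 2.43 Å (bond order 0.22), C2-C8 at 2.61 Å (0.15).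

How high is the barrier? The calculation gives a 4.6 kcal/mol barrier above the complex of the two partners, in electronic energy at B3LYP-D3(BJ)/def2-SVP in the gas phase. Beside it stands a 6.0 kcal/mol barrier above the complex of the two partners, in electronic energy at ωB97M-V/def2-TZVP//B3LYP-D3(BJ)/def2-SVP in the gas phase.

Is this transition state early or late? Early or late is judged here by the bond orders: on average the two forming bonds have come 18% of their way at the transition state (early under 40%, late over 60%), which makes it early; the place on the way, in per cent of the stretch, is a second measure. Along the path the bonds change in one stage.

Now back to the same two pairs of atoms, C7 with C4 and C2 with C8: at 75% of the stretch of the path in which the bonds change, the electronic energy at B3LYP-D3(BJ)/def2-SVP in the gas phase is 30.0 kcal/mol below the complex of the two partners, with C7-C4 at 1.70 Å (bond order 0.88), C2-C8 at 2.00 Å (0.71). At 75% of that stretch the path is not yet at its end: the energy there lies 45.8 kcal/mol above the minimum at the product end of the path. The step as a whole comes out with a reaction energy of -75.8 kcal/mol between the minima at the two ends of the path, in electronic energy at B3LYP-D3(BJ)/def2-SVP in the gas phase.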